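Which bonds have to be made and broken in `C[N:5]=[N+:4]=[N-:1].Fc1cc(F)cc([C:8]#[CH:3])c1>>C[n:5]1[n:4][n:1][cH:3][c:8]1-c1cc(F)cc(F)c1`? Two bonds form, N5-C8 and N1-C3, and none is drawn as breaking.

As drawn, from left to right, this step is a 1,3-dipolar cycloaddition of an azide to an alkyne.

What are the two molecules? The first is methyl azide, `C[N:5]=[N+:4]=[N-:1]`, a chain of three nitrogen atoms. N5 bears the methyl group, N4 stands in the middle with a formal positive charge, and N1 is the terminal atom, with a formal negative charge. The second is a terminal alkyne, `[CH:3]#[C:8]c1cc(F)cc(F)c1`. C8 bears a phenyl ring with two fluorine atoms, each meta to the ring carbon joined to C8, and C3 bears a hydrogen atom.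

Which ends are joined? The methyl-bearing N5 bonds to the aryl-bearing C8, and the terminal N1 bonds to the hydrogen-bearing C3.

What is new in the product? In `C[n:5]1[n:4][n:1][cH:3][c:8]1-c1cc(F)cc(F)c1`, the two new bonds close a five-membered ring of three nitrogen atoms and two carbon atoms. C8-C3 and N4-N1, multiple bonds in the reactants, are now ring bonds.

In this class two molecules meet at the saddle point; level, geometries and harmonic frequencies: B3LYP-D3(BJ)/def2-SVP, gas phase; both barriers count from the separated molecules. A barrier with zero-point energy is the electronic barrier plus the change in the energy that vibrations retain at absolute zero. This step's barrier goes from 13.1 kcal/mol in electronic energy to 13.8 kcal/mol with zero-point energy: by +0.7 kcal/mol. Among 177 steps of this class the correction runs from +0.5 kcal/mol to +0.9 kcal/mol in four cases of five, with +0.7 kcal/mol as its median; the step told here lies inside that range. A margin of 0.2 kcal/mol around the electronic barrier plus 0.7 kcal/mol took in at least four in five of these steps: keep it for a further step. Applied here the rule yields 13.8 kcal/mol, the calculation 13.8 kcal/mol; that leaves 0.0 kcal/mol, which is inside the margin.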